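I start with the drawing: `C[C:6]1=[CH:5][C:8](=O)[C@:4]1(C)OC(F)(F)F>>C/[C:6]([CH:5]=[C:8]=O)=[C:4](\C)OC(F)(F)F`. C4 carries a methyl group and a trifluoromethoxy group. C6, its ring neighbour, carries a methyl group. C5 carries one hydrogen. C8 carries the carbonyl oxygen. The ring is four-membered.

Now the bonds. C8-C4 breaks. C8-C5 rises to a double bond. C6-C4 rises to a double bond. C5-C6 drops to a single bond.

As drawn, from left to right, this step is an electrocyclic ring opening of a cyclobutenone to a vinylketene.

What height should I give this? The forecaster reasoned that the trifluoromethoxy group would turn inward toward the ketene arm. It reasoned that an oxygen group would prefer to turn outward. The forecaster thought the trifluoromethyl group on that oxygen would dampen this preference and leave it in place. It expected a barrier somewhat above that of a simple cyclobutenone opening.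

And the end of the path? The forecaster judged that the energy released by opening the ring would be offset by trading a strong carbonyl for a ketene. It expected the inward oxygen group to add a little repulsion and the product to end above the reactant.

Now I need a number. What follows is electronic energy at ωB97M-V/def2-TZVP on geometries from B3LYP-D3(BJ)/def2-SVP in the gas phase wherever nothing else is named, with each barrier counted from the reactant at its lowest located minimum. The calculation finds a 35.3 kcal/mol barrier in electronic energy above the reactant at its lowest located minimum at ωB97M-V/def2-TZVP//B3LYP-D3(BJ)/def2-SVP in the gas phase. The blind forecast of 32.0 kcal/mol for the barrier in electronic energy above the reactant at its lowest located minimum at ωB97M-V/def2-TZVP//B3LYP-D3(BJ)/def2-SVP in the gas phase lies 3.3 kcal/mol under the calculated value.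

I keep this saddle point and change the kind of energy. With the vibrations' zero-point term I have a 33.3 kcal/mol barrier in electronic energy with zero-point energy above the reactant at its lowest located minimum at ωB97M-V/def2-TZVP//B3LYP-D3(BJ)/def2-SVP in the gas phase. Next I take a 33.5 kcal/mol barrier in enthalpy above the reactant at its lowest located minimum at ωB97M-V/def2-TZVP//B3LYP-D3(BJ)/def2-SVP in the gas phase. The harmonic treatment then yields a 32.1 kcal/mol barrier in free energy (harmonic, 1 atm) above the reactant at its lowest located minimum at ωB97M-V/def2-TZVP//B3LYP-D3(BJ)/def2-SVP in the gas phase. Switching the standard state, I write down a 32.1 kcal/mol barrier in free energy (harmonic, 1 M) above the reactant at its lowest located minimum at ωB97M-V/def2-TZVP//B3LYP-D3(BJ)/def2-SVP in the gas phase.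

The treatment after Grimme gives each vibration an entropy between that of a harmonic oscillator and that of a free rotor, closer to the rotor the softer the vibration, while zero-point energy and enthalpy stay harmonic. That treatment yields a 32.6 kcal/mol barrier in free energy (low modes after Grimme, 1 atm) above the reactant at its lowest located minimum at ωB97M-V/def2-TZVP//B3LYP-D3(BJ)/def2-SVP in the gas phase. In the other standard state I note a 32.6 kcal/mol barrier in free energy (low modes after Grimme, 1 M) above the reactant at its lowest located minimum at ωB97M-V/def2-TZVP//B3LYP-D3(BJ)/def2-SVP in the gas phase.

I go back to the bare electronic energy and keep the geometries. The barrier in electronic energy above the reactant at its lowest located minimum in the gas phase, always with the saddle point and the minima on both sides as optimised at B3LYP-D3(BJ)/def2-SVP, comes to 32.3 kcal/mol at B3LYP-D3(BJ)/def2-SVP, 33.0 kcal/mol at B3LYP/6-31G(d), 36.4 kcal/mol at M06-2X/6-31G(d), 34.5 kcal/mol at M06-2X/def2-TZVP and 35.3 kcal/mol at ωB97M-V/def2-TZVP. Taking them one by one, set against B3LYP-D3(BJ)/def2-SVP, B3LYP/6-31G(d)//B3LYP-D3(BJ)/def2-SVP moves the barrier, counted from the reactant at its lowest located minimum, by 0.7 kcal/mol, which counts as about the same, both in electronic energy in the gas phase. Next, set against B3LYP-D3(BJ)/def2-SVP, M06-2X/6-31G(d)//B3LYP-D3(BJ)/def2-SVP raises the barrier, counted from the reactant at its lowest located minimum, by 4.1 kcal/mol, both in electronic energy in the gas phase. Then set against B3LYP-D3(BJ)/def2-SVP, M06-2X/def2-TZVP//B3LYP-D3(BJ)/def2-SVP raises the barrier, counted from the reactant at its lowest located minimum, by 2.2 kcal/mol, both in electronic energy in the gas phase.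

Where does the step lead? The path ends with a reaction energy in electronic energy between the minima at the two ends of the path at ωB97M-V/def2-TZVP//B3LYP-D3(BJ)/def2-SVP in the gas phase that comes to -0.6 kcal/mol. I also note a reaction energy in electronic energy between the minima at the two ends of the path at B3LYP-D3(BJ)/def2-SVP in the gas phase that comes to -3.4 kcal/mol. The calculation adds a reaction energy in electronic energy between the separate, relaxed molecules of the two sides at ωB97M-V/def2-TZVP//B3LYP-D3(BJ)/def2-SVP in the gas phase that comes to -0.6 kcal/mol. The blind forecast of 5.0 kcal/mol for the reaction energy in electronic energy between the separate, relaxed molecules of the two sides at ωB97M-V/def2-TZVP//B3LYP-D3(BJ)/def2-SVP in the gas phase lies 5.6 kcal/mol over the calculated value.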